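What would someone think who saw only the two drawings? The forecaster reasoned that this is a ring closure in which the two ends of a conjugated chain must twist toward each other. The open chain is `C[C:7](=[C:5]=N)/[C:2](N)=[CH:3]/O` and the ring is `[H]/N=[C:5]1\[C:7](C)=[C:2](N)[CH:3]1O`. Anyone can read the bookkeeping off the drawings. C3-C5 forms, and it closes a ring of four atoms: C5, C7, C2 and C3. C2-C3 drops to a single bond, C2-C7 rises to a double bond, and C7-C5 drops to a single bond. C3 keeps its hydroxyl group, C2 its amino group, C7 its methyl group.

How high would the climb be? The forecaster argued that the amino group on C2 should push electron density onto C3, and that the hydroxyl group should help, though that second point is probably mistaken, since a hydroxyl group on C3 pushes π density toward C2. It thought that C5 would be the receiving end of the new bond. The forecaster concluded that this push and pull should bring the barrier down. Against that, the forecaster reasoned that the cost of making a small ring and of making C3 tetrahedral would keep the barrier up.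

How long would the new bond be at the saddle point, and where on the path would the saddle point lie? The forecaster expected a distance of the kind usual for a closure of this type. The forecaster judged that the ring would be at best about level in energy with the chain, so that the saddle point should look like the ring. It reasoned that the reorganisation at C3 would be paid for before the bond is complete.

Now to what has to be known, one item at a time. Is this a true saddle point on an unbroken path? The calculation gives a single imaginary frequency of 473i cm-1, and the path runs in one stage. What is the distance between the two ends there? The calculation gives C3-C5 at 2.16 Å at the transition state, against C3-C5 at 1.54 Å at the product end of the path. On this length: the blind forecast of 2.12 Å for C3-C5 at the transition state was 0.04 Å too short, which counts as a hit.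

What does the climb cost? A convention is needed before any energy: energies are given in electronic energy at ωB97M-V/def2-TZVP//B3LYP-D3(BJ)/def2-SVP in the gas phase, unless something else is named, and a barrier is counted from the minimum at the reactant end of the path. The calculation gives a barrier in electronic energy above the minimum at the reactant end of the path at ωB97M-V/def2-TZVP//B3LYP-D3(BJ)/def2-SVP in the gas phase that comes to 23.6 kcal/mol. On the barrier: the blind forecast of 24.0 kcal/mol for the barrier in electronic energy above the minimum at the reactant end of the path at ωB97M-V/def2-TZVP//B3LYP-D3(BJ)/def2-SVP in the gas phase was 0.4 kcal/mol too high, which counts as a hit. For the ring against the chain the calculation gives a -12.3 kcal/mol reaction energy in electronic energy between the minima at the two ends of the path at ωB97M-V/def2-TZVP//B3LYP-D3(BJ)/def2-SVP in the gas phase. At this level of theory the ring lies below the chain, against the forecaster's guess that it would be at best about level in energy.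

How far have the bonds come at the saddle point? That needs a measure: the bond orders are of Wiberg's kind, in the IAO basis and the charges are IAO charges, at B3LYP-D3(BJ)/def2-SVP. The calculation gives a bond order of 0.40 for C3-C5 at the transition state, and C3-C5 stands at 40% of its change in bond order. Along the chain it gives a bond order of 1.27 for C2-C3, a bond order of 1.27 for C2-C7 and a bond order of 1.41 for C7-C5. On the place of the saddle point along the path: the blind forecast that the transition state would be late does not hold: the transition state is central.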